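On seeing the structures, the forecaster thought of water being laid across one side of a four-membered ring. The ring is `CC1(N)C[C:3](C)(N)[C:7]1=O`, a ketone whose carbonyl carbon C7 is joined to C3, a carbon that carries a methyl group and an amino group. The other reactant is `[OH2:9]`. In the product `C[CH:3](N)CC(C)(N)[C:7](=O)[OH:9]` the ring is open: C7-O9 forms and C3-H9 forms, while O9-H9 breaks and C3-C7 breaks.

The forecaster reasoned that a four-centre transfer involving water should be costly, since the oxygen-hydrogen bond of water was thought to be strong and the overlap in so small a ring of reacting atoms was thought to be poor. It expected two things to ease the cost. Opening the small ring should give back some energy already on the way up. The carbonyl group should let O9 begin bonding as an addition to the carbon-oxygen double bond, and the carbonyl oxygen was expected to take up the negative charge that develops. The forecaster argued that the amino group on C3 would not steady a carbanion there, so that H9 would have to be moving toward C3 while the carbon-carbon bond gives way. Weighing these, it guessed a barrier for the step. It expected O9 to be attached to C7 while the ring bond was still partly there, and it expected the hydrogen to be roughly midway in its transfer. The forecaster concluded that the transition state would be central.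

Now to the calculation, and the names come at the start: partner A is `[OH2:9]`, which bears H9 and O9, and partner B is `CC1(N)C[C:3](C)(N)[C:7]1=O`, which bears C3 and C7. At the optimised saddle point the reacting atoms form a ring of four atoms. For the bond from oxygen to the carbonyl carbon, the structure shows C7-O9 measuring 1.74 Å at the transition state. The forecast of 1.75 Å for C7-O9 came out 0.01 Å too long, which counts as a hit. The hydrogen on its way to carbon is found with C3-H9 measuring 1.56 Å. On that distance, the forecast of 1.45 Å for C3-H9 came out 0.11 Å too short, which counts as a hit. The two bonds that are given up appear with O9-H9 measuring 1.19 Å and C3-C7 measuring 2.06 Å.

How far along is each bond? A convention is needed here: the charges are IAO charges and the bond orders are of Wiberg's kind, in the IAO basis. By that count, C7-O9 has covered 45% of the way to its product bond order at the transition state, and C3-H9 has covered 28% of the way to its product bond order. For the bonds being given up, O9-H9 has covered 51% of the way to its product bond order, and C3-C7 has covered 61% of the way to its product bond order. On average the four forming and breaking bonds stand at 46% of their change in bond order. As to where the saddle point lies on the path, the blind forecast that the transition state would be central holds: the saddle point is central.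

What does the climb cost? For the energies, the level is B3LYP-D3(BJ)/def2-SVP in the gas phase and the energies are given in electronic energy, unless something else is named; a barrier is counted from the separated molecules. Bending the two molecules into shape costs an electronic distortion energy of partner A of 18.8 kcal/mol at B3LYP-D3(BJ)/def2-SVP in the gas phase. The ketone takes an electronic distortion energy of partner B of 36.4 kcal/mol at B3LYP-D3(BJ)/def2-SVP in the gas phase. Against this stands an electronic interaction energy of -11.1 kcal/mol between the two distorted partners at the transition state at B3LYP-D3(BJ)/def2-SVP in the gas phase. With two other functionals on the same geometry, the computed values are a 54.2 kcal/mol barrier in electronic energy above the separated molecules at M06-2X/def2-TZVP//B3LYP-D3(BJ)/def2-SVP in the gas phase and a 54.2 kcal/mol barrier in electronic energy above the separated molecules at ωB97M-V/def2-TZVP//B3LYP-D3(BJ)/def2-SVP in the gas phase. The optimisation itself yields a 44.0 kcal/mol barrier in electronic energy above the separated molecules at B3LYP-D3(BJ)/def2-SVP in the gas phase. The blind forecast of 52.0 kcal/mol for the barrier in electronic energy above the separated molecules at B3LYP-D3(BJ)/def2-SVP in the gas phase came out 8.0 kcal/mol too high.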